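The difluoromethyl member: `C[C:7]([CH3:8])=[CH:2]/[CH:9]=[N:5]/C(F)F>>C[C:7](=[CH2:8])/[CH:2]=[CH:9]\[NH:5]C(F)F`

The cyclopropyl member: `C[C:7]([CH3:8])=[CH:2]/[CH:9]=[N:5]/C1CC1>>C[C:7](=[CH2:8])/[CH:2]=[CH:9]\[NH:5]C1CC1`

Taken from left to right as drawn, each of the two reactions is a [1,5] sigmatropic shift of hydrogen from a methyl group, cis to the imine carbon and facing the lone pair of nitrogen, to the nitrogen of a 1-azadiene, giving a dienamine.

One group separates the two members: the group on N5, difluoromethyl in the difluoromethyl member and cyclopropyl in the cyclopropyl member. Each left-hand side is an imine: N5 is double-bonded to C9, C9 is bonded to C2, C2 is double-bonded to C7, and C7 carries C8, a methyl carbon bearing H8. Each right-hand side is a dienamine, in which C8 is a methylene end and N5 bears the former H8. In both members, H8-N5 is the new bond on the right-hand side, and H8-C8 is lost. In the same change, C8-C7 rises to a double bond, C2-C9 rises to a double bond, C7-C2 drops to a single bond, and C9-N5 drops to a single bond. On both sides the varied group stands directly on N5, an atom whose bonds change: on the left-hand side N5 is the imine nitrogen, and on the right-hand side it is the nitrogen that carries the former H8.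

Lower means further towards the negative; at 1.0 kcal/mol or less apart, two reaction energies are too close to call; both reaction energies are defined alike: the difference between the reactant and the product, each at its lowest located minimum, with the left-hand side subtracted; the level B3LYP-D3(BJ)/def2-SVP and electronic energy are common to the four reaction energies; in the solvent model no structure is relaxed again: reactants and products stand as optimised in the gas phase. The difluoromethyl member has a reaction energy of 3.7 kcal/mol in the gas phase, the cyclopropyl member one of 6.0 kcal/mol: a difference of 2.3 kcal/mol, and the difluoromethyl member lies lower. In a conductor-like polarizable continuum model of toluene the reaction energy of the difluoromethyl member is 3.9 kcal/mol and that of the cyclopropyl member 6.3 kcal/mol; the difluoromethyl member's reaction energy is the lower of the two, by 2.4 kcal/mol. The difference, the cyclopropyl member's reaction energy less the difluoromethyl member's, is what a formal exchange would cost or give: the cyclopropyl member's reaction forwards together with the difluoromethyl member's backwards. On going from the gas phase to the conductor-like model of toluene the reaction energy of the difluoromethyl member shifts by +0.2 kcal/mol, the one of the cyclopropyl member by +0.3 kcal/mol; with its sign, the difference is +2.3 kcal/mol before and +2.4 kcal/mol after the change, 0.1 kcal/mol apart. For this class the count runs over 146 pairs, which draw on 120 reactions: a reaction energy shifts by 0.4 kcal/mol in the median, a difference by 0.5 kcal/mol (sizes only); eight in ten differences change by 0.9 kcal/mol at most; a lower member can be named in the gas phase in 95 pairs: in the conductor-like model of toluene the same member is lower in 87, the other in none, and the call is too close in 8; this pair is one of the pairs counted for the class. For one more pair from the class, carry the difference in the gas phase over unchanged; eight times out of ten the difference in the conductor-like model of toluene lies within 0.9 kcal/mol of that; the ranking is kept in 87 of 95 ranked pairs; single reaction energies are shifted no more than differences in this class: 0.4 kcal/mol against 0.5 kcal/mol in the median; the counts compare one setting with the other and give no verdict on the continuum model. For this pair the rule is off by 0.1 kcal/mol, a miss within the 0.9 kcal/mol that covers eight pairs in ten; the difluoromethyl member stays the lower member, in the gas phase and in the conductor-like model of toluene.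

How often such an estimate holds was counted on some computed cases of the class; for further cases it may hold less often.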